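How far along its path does the saddle point of the step below lie, and where does that place stand among the steps of its class? The step as drawn is `Brc1ccc([C@@H:5]([CH:1]=[CH2:7])[O:4][C:9]#[N:8])cc1>>Brc1ccc(/[CH:5]=[CH:1]/[CH2:7][N:8]=[C:9]=[O:4])cc1`. The groups on and next to the reacting atoms can be read straight from the structures. C5 bears one hydrogen, a para-bromophenyl ring, the oxygen O4 and the vinyl group made up of C1 and C7, so it is both a benzylic and an allylic carbon, and it is drawn as a stereocentre. C1 bears one hydrogen, and C7, the end of the vinyl group, bears two. O4 links C5 to C9, and C9 is joined to N8 by a triple bond, so O4, C9 and N8 make up the cyanate group, which carries no further substituent. The bromine stands on the ring, para to the ring carbon that bears C5. The step drawn here, read from left to right, is a [3,3]-sigmatropic rearrangement of an allylic cyanate or thiocyanate to an isocyanate or isothiocyanate.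

The account of the step starts from the bonds. One bond forms and one breaks. N8-C7 forms, and this joins the nitrogen of the cyanate group to the methylene end of the vinyl group. O4-C5 breaks, and this parts the oxygen from the carbon that bears the ring. Four further bonds change their order as drawn. C9-O4 rises to a double bond. N8-C9, a triple bond in the reactant, stands as a double bond in the product. C5-C1 rises to a double bond, and C1-C7 drops to a single bond. The product is thus an isocyanate in which the chain runs from the ring through C5, C1 and C7 to N8, C9 and O4. Its alkene lies between C5 and C1 and is drawn trans, with the ring on C5 and the methylene carbon C7 on C1. C5 is an alkene carbon in the product and has ceased to be a stereocentre. C7 now bears N8 and two hydrogens. At the saddle point the reacting atoms C5, C1, C7, N8, C9 and O4 form a ring of six atoms.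

How far a bond has come means the share that it has made of its change in Wiberg bond order between the path's two ends; energies are electronic, at B3LYP-D3(BJ)/def2-SVP, in the gas phase, counted from the minimum at the reactant end of the path. 9.1 kcal/mol is the barrier, -34.9 kcal/mol the reaction energy. At the saddle point N8-C7 measures 2.69 Å (bond order 0.10) and O4-C5 measures 1.99 Å (bond order 0.36). The 162 steps of its class, computed alike, have a median of 38% for how far the two forming and breaking bonds have come at the saddle point, and eight of ten lie between 34% and 41%; here it is 33% on the mean: this step lies at the lower edge of that span, within a point of its end. Halved at the median of their reaction energies, -29.8 kcal/mol, these steps show a median of 36% at the saddle points of the more downhill half and of 40% in the other half: in this class the bonds have come less far at the saddle points of the more downhill steps; this step is of the more downhill half. Three classes, computed alike and ordered by their median reaction energies, each with that median and, behind it, the median of how far the bonds have come at its saddle points: 65 steps of the kind a loss of carbon dioxide from a dioxazolone to an isocyanate (the Lossen type): -46.0 kcal/mol, 45%; this step's own class, 162 steps: -29.8 kcal/mol, 38%; 74 steps of the kind a loss of dinitrogen from a 2,5-disubstituted tetrazole to a nitrile imine: +20.4 kcal/mol, 68%. On a next step of this step's class allow for 4 points to either side of the class's median: eight of ten or more of its steps lie within that; less far the more downhill that next step is. On the same geometries the more reliable ωB97M-V/def2-TZVP gives this step a barrier of 14.7 kcal/mol and a reaction energy of -28.9 kcal/mol. At ωB97M-V/def2-TZVP the median reaction energy for this step's class would be about -24 kcal/mol in place of -29.8 kcal/mol.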